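The reaction as drawn is `N#CC[N:5]=[N+:3]=[N-:4].Brc1ccc(C[C:8]#[CH:7])cc1>>N#CC[n:5]1[n:3][n:4][cH:7][c:8]1Cc1ccc(Br)cc1`. Look first at what sits on the reacting atoms. On the left-hand molecule, N5 carries a methylene, and that methylene carries a cyano group. N3 stands in the middle of the nitrogen chain with the formal plus charge, and N4 is the bare end with the formal minus. On the other partner, C7 is the terminal carbon and bears one hydrogen. C8 carries a methylene leading to a benzene ring, and the bromine sits on that ring. Two bonds form: N5-C8 and N4-C7. The pair C8-C7 is drawn triple on the left and double in the product. The product has a five-membered ring.

The step drawn here, read from left to right, is a 1,3-dipolar cycloaddition of an azide to an alkyne.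

The forecaster reasoned that the cyano group would pull on the azide only slightly. It expected the methylene to insulate the ring from the alkyne. It expected the bromine to change nothing at the reacting carbons. It concluded that neither partner was activated. The forecaster also thought that joining N5 to the substituted carbon C8 was the less favourable pairing, and it expected that to add to the barrier. On the energy of the whole step, the forecaster reasoned that building an aromatic ring from these two molecules should be strongly exothermic.

One saddle point can be quoted as several different barriers, so the terms come first. From here on, unless the sentence names something else, read every energy as electronic energy at ωB97M-V/def2-TZVP on geometries from B3LYP-D3(BJ)/def2-SVP in the gas phase and every barrier as measured from the separated molecules. The saddle point of this step sits at a 15.8 kcal/mol barrier above the separated molecules, in electronic energy at ωB97M-V/def2-TZVP//B3LYP-D3(BJ)/def2-SVP in the gas phase. The blind forecast of 26.0 kcal/mol for the barrier in electronic energy above the separated molecules at ωB97M-V/def2-TZVP//B3LYP-D3(BJ)/def2-SVP in the gas phase was 10.2 kcal/mol too high.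

Now keep the structures as they are and change only the method used for the energy. Side by side, with the saddle point and the minima on both sides kept as optimised at B3LYP-D3(BJ)/def2-SVP, the barrier in electronic energy above the separated molecules in the gas phase comes to 9.0 kcal/mol at B3LYP-D3(BJ)/def2-SVP, 7.5 kcal/mol at B3LYP-D3(BJ)/6-31G(d), 13.6 kcal/mol at M06-2X/6-31G(d), 9.2 kcal/mol at PBE0-D3(BJ)/def2-SVP and 15.8 kcal/mol at ωB97M-V/def2-TZVP. Each of the other methods can also be held against the one that made the geometries. Starting with the same functional on another basis set, with B3LYP-D3(BJ)/def2-SVP as the reference, B3LYP-D3(BJ)/6-31G(d)//B3LYP-D3(BJ)/def2-SVP gives a barrier, counted from the separated molecules, that is 1.5 kcal/mol lower, in electronic energy in the gas phase. Next, with B3LYP-D3(BJ)/def2-SVP as the reference, M06-2X/6-31G(d)//B3LYP-D3(BJ)/def2-SVP gives a barrier, counted from the separated molecules, that is 4.6 kcal/mol higher, in electronic energy in the gas phase. The third comparison is this: with B3LYP-D3(BJ)/def2-SVP as the reference, PBE0-D3(BJ)/def2-SVP//B3LYP-D3(BJ)/def2-SVP moves the barrier, counted from the separated molecules, by no more than 0.2 kcal/mol, in electronic energy in the gas phase: the two values count as about the same.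

That leaves the question of where the step leads. The path ends with a reaction energy that comes to -67.1 kcal/mol between the minima at the two ends of the path, in electronic energy at ωB97M-V/def2-TZVP//B3LYP-D3(BJ)/def2-SVP in the gas phase. The calculation also has a reaction energy that comes to -66.9 kcal/mol between the minima at the two ends of the path, in electronic energy at B3LYP-D3(BJ)/def2-SVP in the gas phase. Its last figure is a reaction energy that comes to -77.1 kcal/mol between the separate, relaxed molecules of the two sides, in electronic energy at ωB97M-V/def2-TZVP//B3LYP-D3(BJ)/def2-SVP in the gas phase. The blind forecast of -60.0 kcal/mol for the reaction energy in electronic energy between the separate, relaxed molecules of the two sides at ωB97M-V/def2-TZVP//B3LYP-D3(BJ)/def2-SVP in the gas phase was 17.1 kcal/mol too high.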